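`C[C:6]1(C)C[CH:8]1[CH2:5][C:1](=O)O`

Two methyl groups sit on C6, and the neighbouring ring carbon C8 bears the methylene C5, which in turn carries the carboxyl carbon C1. The whole molecule is `C[C:6]1(C)C[CH:8]1[CH2:5][C:1](=O)O`, built on a three-membered ring, and the product as drawn is `C[C:6](C)(C[CH:8]=[CH2:5])[C:1](=O)O`. Comparing the two drawings, C6-C1 forms, C6-C8 breaks and C5-C1 breaks, while C8-C5 rises to a double bond. The carboxyl group thus moves from C5 to C6, and C5 and C8 become the two ends of a terminal alkene.

The forecaster reasoned that C6-C8 should lengthen first, since the tertiary centre at C6 would be the most comfortable place for developing electron deficiency. It expected C1 to swing from C5 to C6 only after that, with C6-C1 forming as C5-C1 let go. The forecaster pictured a path in two stages through a single transition state, and it expected that transition state to be late. The forecaster argued that a carboxyl carbon would be a reluctant migrating group, with its pi system tied up in the carbonyl; it expected the barrier to reflect that reluctance.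

Two conventions apply to the calculation's account of the path. Unless something else is named, an energy here is an electronic energy at B3LYP-D3(BJ)/def2-SVP in the gas phase, and a barrier is counted from the minimum at the reactant end of the path. The bond orders are of Wiberg's kind, in the IAO basis and the charges are IAO charges.

The three bonds to watch are C6-C1, C6-C8 and C5-C1, and at 4% of the stretch of the path in which the bonds change the electronic energy at B3LYP-D3(BJ)/def2-SVP in the gas phase is 35.2 kcal/mol above the minimum at the reactant end of the path, with C6-C1 at 2.44 Å (bond order 0.05), C6-C8 at 1.69 Å (0.83), C5-C1 at 1.51 Å (0.96).

Where on the path does the transition state lie? The transition state comes at 52% of the stretch of the path in which the bonds change. The blind forecast that the transition state would be late does not hold: judged by how far the bond changes have come at the transition state, 53% on average (under 40% early, over 60% late), the transition state is central; the per cent of the stretch says where it lies on the way, which is another measure.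

How high is the climb to that saddle point? The calculation gives a barrier in electronic energy above the minimum at the reactant end of the path at ωB97M-V/def2-TZVP//B3LYP-D3(BJ)/def2-SVP in the gas phase that comes to 84.7 kcal/mol. The path's own profile has a barrier in electronic energy above the minimum at the reactant end of the path at B3LYP-D3(BJ)/def2-SVP in the gas phase that comes to 84.9 kcal/mol. The blind forecast of 62.0 kcal/mol for the barrier in electronic energy above the minimum at the reactant end of the path at B3LYP-D3(BJ)/def2-SVP in the gas phase came out 22.9 kcal/mol too low.

Do the bonds change together or one after the other? Along the path C5-C1 lags behind C6-C8, and along the path C5-C1 lags behind C6-C1. Each bond has its own mark on the stretch: C6-C8 reaches half of its change at 42% of the stretch of the path in which the bonds change; C6-C1 reaches half of its change at 47% of that stretch; C5-C1 reaches half of its change at 66% of that stretch. The blind forecast that the path would run in two stages does not hold: along the path the bonds change in one stage. On the sequence of the two bonds at C6, the forecast that C6-C8 would change before C6-C1 along the path stays open: the calculation does not settle it.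

How do the bonds stand against one another at the saddle point? C6-C8 is further along than C5-C1 at the transition state. In the same structure, at the transition state, C5-C1 is less advanced than C6-C1.

Attention then returns to C6-C1 and C5-C1: at 96% of the stretch of the path in which the bonds change the electronic energy at B3LYP-D3(BJ)/def2-SVP in the gas phase is 35.8 kcal/mol above the minimum at the reactant end of the path, with C6-C1 at 1.62 Å (bond order 0.89), C6-C8 at 2.29 Å (0.02), C5-C1 at 2.18 Å (0.12). At 96% of that stretch the path is not yet at its end: the energy there lies 39.0 kcal/mol above the minimum at the product end of the path. The whole step has a reaction energy in electronic energy between the minima at the two ends of the path at B3LYP-D3(BJ)/def2-SVP in the gas phase that comes to -3.2 kcal/mol.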